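Look at the two ends of this molecule, and you see a carbon bearing a trifluoromethyl group and a methyl group at one end, and a carbon bearing a phenyl ring and one hydrogen at the other. Here is the reaction, with its reacting atoms labelled: `FC(F)(F)/[C:3]([CH3:5])=[CH:4]/[CH:2]=[CH:6]/c1ccccc1>>FC(F)(F)[C:3](=[CH2:5])/[CH:4]=[CH:2]\[CH2:6]c1ccccc1`. The step drawn here, read from left to right, is a [1,5]-sigmatropic hydrogen shift.

Walk along the reactant with me. Where does the labelled chain start? It starts at C5, the methyl carbon, which bears H5 and two further hydrogens and is bonded to C3. C3 carries the trifluoromethyl group and is double-bonded to C4. C4 and C2 each bear one hydrogen and are joined by a single bond. C2 is double-bonded to C6, and C6 carries the phenyl ring. As drawn, C5 and C2 stand on the same side of the double bond between C3 and C4, with the trifluoromethyl group on the opposite side.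

Which bonds change? The H5-C5 bond breaks, and the H5-C6 bond forms. C5-C3 rises to a double bond, and C3-C4 drops to a single bond. C4-C2 rises to a double bond, and C2-C6 drops to a single bond. No bond of the phenyl ring or of the trifluoromethyl group is among them.

What is new in the product? C5 is now a methylene end with two hydrogens, and C6 now bears two hydrogens beside the phenyl ring. The new double bond between C4 and C2 is drawn with C3 and C6 on the same side.

Barriers from the reactant at its lowest located minimum, in electronic energy, in the gas phase, on geometries optimised at B3LYP-D3(BJ)/def2-SVP. The barrier of this step: 40.2 kcal/mol at B3LYP-D3(BJ)/def2-SVP; 41.0 kcal/mol at B3LYP-D3(BJ)/def2-TZVP; the move, +0.8 kcal/mol. The 502 steps of its class computed alike show +1.4 kcal/mol in the median for that change, eight of ten between +0.7 kcal/mol and +1.9 kcal/mol: this step lies inside that span. In eight of ten or more of these steps the class's median, added to the barrier at B3LYP-D3(BJ)/def2-SVP, gave the barrier at B3LYP-D3(BJ)/def2-TZVP to within 0.7 kcal/mol: on a next step of the class computed alike allow for that much. For this step too the sum came within the allowance: 41.6 kcal/mol, 0.6 kcal/mol from its barrier at B3LYP-D3(BJ)/def2-TZVP.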